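The starting molecule is an imine whose carbon bears a cyano group and a dimethylamide group, and it falls apart into dimethylcyanamide and an iminoketene.

`[H]/N=[C:4](\[C:7]#N)[C:1](=[O:6])[N:3](C)C>>C[N:3](C)[C:7]#N.N=[C:4]=[C:1]=[O:6]`

As drawn, N3-C7 forms, while C4-C7 and N3-C1 break. In the calculation, at the product end of the path the product molecules lie side by side in one complex.

In e, and in the order reactant end of the path, transition state, product end, the labelled atoms bear these IAO charges, at B3LYP-D3(BJ)/def2-SVP: C7 0.10, 0.12, 0.19; C4 0.11, -0.04, -0.05; C1 0.39, 0.34, 0.32; N3 -0.15, -0.04, -0.17; O6 -0.47, -0.36, -0.27.

N3 is the amide nitrogen, with its two methyl groups, bound to the carbonyl carbon in the reactant and to the cyano carbon in the product; at the transition state N3 is more positive than at the reactant end of the path, by 0.11 e, and than at the product end, by 0.13 e.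

C4 is the imine carbon, placed between the cyano group and the carbonyl group, and among the labelled atoms C4 has become more negative by 0.15 e on the way to the transition state, more than any other.

O6 is the carbonyl oxygen, and it sits on the same carbon as the amide nitrogen N3; on the way to the transition state O6 and N3 have become more positive by 0.11 e and 0.11 e: the two largest such shifts among the labelled atoms.

Again reactant end, transition state, product end of the path: the Wiberg orders (IAO basis, at B3LYP-D3(BJ)/def2-SVP) of the bonds that change: N3-C7 0.01, 0.93, 1.19; C4-C7 1.04, 0.32, 0.00; N3-C1 1.25, 0.55, 0.03; C1-C4 0.92, 1.26, 1.63; C1-O6 1.65, 1.85, 1.99.

The cyano carbon C7 passes from the imine carbon to the amide nitrogen, and the carbonyl carbon C1 lets that nitrogen go; at the transition state N3-C7, which forms, has gone through 78% of its change in bond order, the most among the bonds that form or break, and N3-C1, which breaks, through 57%, the least.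

Reactant end of the path, transition state, product end: in that order, the sum of the Wiberg orders of the changing bonds that end at one atom: N3 (N3-C7 and N3-C1): 1.26, 1.48, 1.22, the transition state's the highest of the three; C4 (C4-C7 and C1-C4): 1.96, 1.58, 1.63, the transition state's neither the lowest nor the highest of the three by as much as 0.10.

Highest at the transition state, by 0.10 or more against both ends, in 97, neither highest nor lowest by that much in 2, lowest in 1: that is how the sum of the orders of an atom's changing bonds stands in every 100 labelled nitrogen and oxygen atoms, in the steps computed for this set as this one was, that have two or more such bonds and are more positive at the transition state than at either end of the path; N3 is among the 97 with the highest sum at the transition state.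

For the passage of the cyano group from carbon to nitrogen through the four-membered ring of C7, C4, C1 and N3, the computed path has a barrier in electronic energy above the minimum at the reactant end of the path at ωB97M-V/def2-TZVP//B3LYP-D3(BJ)/def2-SVP in the gas phase that comes to 86.5 kcal/mol.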